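`Cc1cc([N+](=O)[O-])c[n:6][c:1]1[N:2]=[N+:8]=[N-:5]`

A pyridine ring carries an azide chain, N2, N8 and N5, on C1; C1 has the ring nitrogen N6 on one side and a methyl-bearing carbon on the other, and a nitro group stands on the ring carbon para to C1: `Cc1cc([N+](=O)[O-])c[n:6][c:1]1[N:2]=[N+:8]=[N-:5]>>Cc1cc([N+](=O)[O-])c[n:6]2[c:1]1[n:2][n:8][n:5]2`. As drawn, from left to right, this step is an azide-tetrazole ring closure. The new bond is N6-N5, and no drawn bond breaks. The product as drawn has a five-membered ring fused to the six-membered ring.

From the structures, the azide would have to bend at N8 and swing toward N6 so that N5 could reach the lone pair of the ring nitrogen. The forecaster reasoned that these distortions would spare the conjugation at the saddle point. The forecaster argued that the nitro group would make the N6 lone pair less nucleophilic and raise the barrier. The methyl group should help by favouring an azide that points toward N6. The forecaster inferred its barrier from the balance of these effects. For the closure as a whole, the forecaster judged the balance between the open and closed forms to be a fine one. The nitro group was expected to destabilise the closed form, with its charge on the bridgehead N6. The less polar azide should be favoured as well. The closure was therefore expected to end uphill.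

Unless something else is named, barriers are counted from the reactant at its lowest located minimum and given in electronic energy, in the gas phase, at ωB97M-V/def2-TZVP//B3LYP-D3(BJ)/def2-SVP. The calculation gives the step a 20.4 kcal/mol barrier above the reactant at its lowest located minimum, in electronic energy at ωB97M-V/def2-TZVP//B3LYP-D3(BJ)/def2-SVP in the gas phase. As for the climb, the blind forecast of 20.0 kcal/mol for the barrier in electronic energy above the reactant at its lowest located minimum at ωB97M-V/def2-TZVP//B3LYP-D3(BJ)/def2-SVP in the gas phase turned out 0.4 kcal/mol too low, which counts as a hit.

The next kind of energy brings a 19.8 kcal/mol barrier above the reactant at its lowest located minimum, in electronic energy with zero-point energy at ωB97M-V/def2-TZVP//B3LYP-D3(BJ)/def2-SVP in the gas phase. Going from electronic energy to electronic energy with zero-point energy at B3LYP-D3(BJ)/def2-SVP in the gas phase moves the barrier, counted from the reactant at its lowest located minimum, by 0.6 kcal/mol: the two values count as about the same. Next comes a 19.2 kcal/mol barrier above the reactant at its lowest located minimum, in enthalpy at ωB97M-V/def2-TZVP//B3LYP-D3(BJ)/def2-SVP in the gas phase. Going from electronic energy to enthalpy at B3LYP-D3(BJ)/def2-SVP in the gas phase lowers the barrier, counted from the reactant at its lowest located minimum, by 1.2 kcal/mol. Harmonic vibrational terms then yield a 20.6 kcal/mol barrier above the reactant at its lowest located minimum, in free energy (harmonic, 1 atm) at ωB97M-V/def2-TZVP//B3LYP-D3(BJ)/def2-SVP in the gas phase. The standard state of a free energy names the reference pressure or concentration of a species, and for dissolved species it is a fixed molar concentration. On that footing the step has a 20.6 kcal/mol barrier above the reactant at its lowest located minimum, in free energy (harmonic, 1 M) at ωB97M-V/def2-TZVP//B3LYP-D3(BJ)/def2-SVP in the gas phase. The low-mode treatment brings a 20.4 kcal/mol barrier above the reactant at its lowest located minimum, in free energy (low modes after Grimme, 1 atm) at ωB97M-V/def2-TZVP//B3LYP-D3(BJ)/def2-SVP in the gas phase, and with the molar state a 20.4 kcal/mol barrier above the reactant at its lowest located minimum, in free energy (low modes after Grimme, 1 M) at ωB97M-V/def2-TZVP//B3LYP-D3(BJ)/def2-SVP in the gas phase.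

The geometries now stay fixed while the electronic method varies. The barrier in electronic energy above the reactant at its lowest located minimum in the gas phase, always with the saddle point and the minima on both sides as optimised at B3LYP-D3(BJ)/def2-SVP, comes to 20.8 kcal/mol at B3LYP-D3(BJ)/def2-SVP, 20.7 kcal/mol at B3LYP-D3(BJ)/def2-TZVP, 21.1 kcal/mol at PBE0-D3(BJ)/def2-SVP, 22.1 kcal/mol at ωB97X-D/def2-TZVP and 20.4 kcal/mol at ωB97M-V/def2-TZVP. Keeping the functional, with B3LYP-D3(BJ)/def2-SVP as the reference, B3LYP-D3(BJ)/def2-TZVP//B3LYP-D3(BJ)/def2-SVP moves the barrier, counted from the reactant at its lowest located minimum, by no more than 0.1 kcal/mol, in electronic energy in the gas phase: the two values count as about the same. Changing the functional at the same basis set, with B3LYP-D3(BJ)/def2-SVP as the reference, PBE0-D3(BJ)/def2-SVP//B3LYP-D3(BJ)/def2-SVP moves the barrier, counted from the reactant at its lowest located minimum, by no more than 0.3 kcal/mol, in electronic energy in the gas phase: the two values count as about the same. In the remaining comparison, with B3LYP-D3(BJ)/def2-SVP as the reference, ωB97X-D/def2-TZVP//B3LYP-D3(BJ)/def2-SVP gives a barrier, counted from the reactant at its lowest located minimum, that is 1.3 kcal/mol higher, in electronic energy in the gas phase.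

The step leads to the fused product. The closure has a reaction energy that comes to -2.4 kcal/mol between the minima at the two ends of the path, in electronic energy at ωB97M-V/def2-TZVP//B3LYP-D3(BJ)/def2-SVP in the gas phase. It also has a reaction energy that comes to -2.4 kcal/mol between the reactant and the product, each at its lowest located minimum, in electronic energy at ωB97M-V/def2-TZVP//B3LYP-D3(BJ)/def2-SVP in the gas phase. The optimisation method has a reaction energy that comes to 3.4 kcal/mol between the minima at the two ends of the path, in electronic energy at B3LYP-D3(BJ)/def2-SVP in the gas phase. On the energy of closure, the blind forecast of 3.0 kcal/mol for the reaction energy in electronic energy between the reactant and the product, each at its lowest located minimum at ωB97M-V/def2-TZVP//B3LYP-D3(BJ)/def2-SVP in the gas phase turned out 5.4 kcal/mol too high.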